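Look at the bonds this step has to make in `COC(OC)[C:8](=[O:1])[CH:10]=[C:5]=[O:9].CO[C:2]#[CH:3]>>COC(OC)[c:8]1[o:1][c:2](OC)[cH:3][c:5](=[O:9])[cH:10]1`: which are they? They are O1-C2 and C5-C3.

As drawn, from left to right, this step is a [4+2] cycloaddition of an alpha-oxoketene with an alkyne to a 4H-pyran-4-one.

What do you start from? On the left stands `COC(OC)[C:8](=[O:1])[CH:10]=[C:5]=[O:9]`, a ketene in which C5 carries O9 and is double-bonded to C10. C10 is joined to the ketone carbon C8, which bears O1 and a dimethoxymethyl group. Its partner is `[CH:3]#[C:2]OC`, an alkyne with a methoxy group on C2 and a hydrogen on C3. On the right stands one molecule, `COc1cc(=O)cc(C(OC)OC)o1`, with a six-membered ring that holds one oxygen.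

What does each new bond join? O1-C2 ties the ketone oxygen to the alkyne carbon with the methoxy group, and C5-C3 ties the ketene carbon to the alkyne carbon with the hydrogen. And which bonds are gone? You break no bond outright here; you change how many electron pairs some of them hold. Write the ring with localised bonds and you can read this off: O1-C8 drops to a single bond, C10-C5 drops to a single bond, and C8-C10 rises to a double bond. C2-C3, a triple bond in the alkyne, is a double bond in the ring.

The class is one in which two molecules become one; geometries, harmonic frequencies and energies are all computed at B3LYP-D3(BJ)/def2-SVP in the gas phase; each reaction energy is the difference between the separate, relaxed molecules of the two sides: what the product side has, less what the reactant side has; 298.15 K, every species an ideal gas at 1 atm. The correction of this step is +18.9 kcal/mol: its reaction energy is -72.1 kcal/mol in electronic energy and -53.2 kcal/mol in free energy. The entropy term alone comes to +15.0 kcal/mol: the product is one molecule where two moved and turned freely, and that motion is now vibration; the remaining +3.9 kcal/mol of the correction comes from zero-point energy and thermal enthalpy. Across all classes, over 22,021 computed steps in which two molecules become one (none larger than 28 non-hydrogen atoms), the middle one of the corrections is +18.1 kcal/mol; four in five stay between +16.1 kcal/mol and +19.7 kcal/mol; without a class to go by, the estimate is the electronic reaction energy plus 18.1 kcal/mol, give or take 2.0 kcal/mol. The margin is too narrow for some kinds of joining, though, whose correction is only about 15 kcal/mol. Counting this class alone, 277 steps give a median correction of +18.8 kcal/mol, four in five between +17.5 kcal/mol and +20.1 kcal/mol; the step told here stands inside that range. To estimate the reaction energy in free energy of a further step of this class, add 18.8 kcal/mol to its electronic reaction energy and allow 1.3 kcal/mol, that range's farthest reach from its median; such a margin covers the correction alone and says nothing of how accurate either reaction energy is. Here the rule by the count of molecules yields -54.0 kcal/mol and the calculation -53.2 kcal/mol: a gap of 0.8 kcal/mol, inside that rule's margin of 2.0 kcal/mol. The class's rule, worked likewise: -72.1 kcal/mol plus 18.8 kcal/mol gives -53.3 kcal/mol, 0.1 kcal/mol from the computed -53.2 kcal/mol, inside the class's margin of 1.3 kcal/mol; of the two the class's rule lands nearer.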